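What do these two molecules become, and which of their atoms do the joining?

Begin with the groups as they are drawn. The first molecule is `C[C:4](=[O:7])[CH:3]=[C:6]=[O:8]`: C4 carries a methyl group and is double-bonded to O7, C3 bears one hydrogen and stands between C4 and C6, and C6 is double-bonded both to C3 and to O8. The second molecule is the aldehyde `Fc1cc(F)cc([CH:2]=[O:9])c1`: C2 bears one hydrogen, is double-bonded to O9, and is attached to a phenyl ring with two fluorine atoms, each meta to the ring carbon that holds C2. The right-hand side is a single molecule, `C[C:4]1=[CH:3][C:6](=[O:8])[O:9][C@@H:2](c2cc(F)cc(F)c2)[O:7]1`.

The step drawn here, read from left to right, is a [4+2] cycloaddition of an alpha-oxoketene with a carbonyl compound to a 1,3-dioxin-4-one.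

The two molecules add with no atom lost. Two bonds are new on the product side: O7-C2 forms, and C6-O9 forms. No pair of atoms bonded on the left stands apart on the right; what is gone is one bond from each of three double bonds, as C2-O9 drops to a single bond, O7-C4 drops to a single bond, and C3-C6 drops to a single bond. C4-C3 rises to a double bond. The product holds a six-membered ring of four carbon atoms and two oxygen atoms, in the sequence C2, O7, C4, C3, C6, O9. On the product side, C2 carries its hydrogen, the fluorinated phenyl ring, O7 and O9, and it is a stereocentre, drawn with one configuration. C6 bears O8 as a carbonyl oxygen outside the ring.

Reaction energies are differences between the separate, relaxed molecules of the two sides; the geometries come from B3LYP-D3(BJ)/def2-SVP and stay the same at both levels; the comparison is of electronic energies in the gas phase.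

This step's reaction energy reads -30.3 kcal/mol at M06-2X/def2-TZVP and -28.7 kcal/mol at ωB97M-V/def2-TZVP, a shift of +1.6 kcal/mol.

Over 473 counted steps of this class, the same change of level shifts the reaction energy by +1.9 kcal/mol in the median, by +1.2 kcal/mol to +2.5 kcal/mol in eight of ten; among those counted, this step lies inside that span.

On a further step of the class, add 1.9 kcal/mol to the value at M06-2X/def2-TZVP, and the result estimates its reaction energy at ωB97M-V/def2-TZVP, with a margin of 0.7 kcal/mol (how far the span above reaches from its median); the margin tells how well the one level can stand in for the other in this class, not how accurate either is.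

This step by the rule: -30.3 kcal/mol plus 1.9 kcal/mol comes to -28.4 kcal/mol; the calculation at ωB97M-V/def2-TZVP has -28.7 kcal/mol, 0.3 kcal/mol away, inside the margin.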